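Which bonds have to be made and broken in `CC1(c2ccco2)C[C:7](=[O+:3][O-:1])C1>>CC1(c2ccco2)C[C:7]2(C1)[O:3][O:1]2`?

As drawn, from left to right, this step is a closure of a carbonyl oxide to a dioxirane.

The one bond that forms is C7-O1, and no bond is drawn as breaking. C7-O3 drops to a single bond in the same step.

What does the reactant carry at these atoms? C7 is a member of a cyclobutane ring and holds a double bond to O3. O3 bears a formal positive charge and is joined to O1, which bears a formal negative charge and has no other neighbour.

What stands on the rest of the ring? Two methylene groups link C7 to the ring carbon opposite it. That carbon bears a methyl group and a furyl group, attached through the furan carbon next to the furan oxygen.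

What is new in the product? C7, O3 and O1 now form the dioxirane ring, which shares C7 with the cyclobutane as a spiro centre. C7 bears single bonds to both oxygens, and O3 and O1 carry no formal charge.

Both barriers start from the reactant at its lowest located minimum; B3LYP-D3(BJ)/def2-SVP, gas phase, is the level of geometries, harmonic frequencies and energies alike; in this class one molecule passes through the saddle point.

At absolute zero the vibrations still hold energy, the zero-point energy; its change up to the saddle point corrects the electronic barrier.

In electronic energy the barrier is 20.8 kcal/mol, with zero-point energy 19.9 kcal/mol: this step's correction comes to -0.9 kcal/mol.

Four in five of 32 counted steps of the class show a correction from -1.4 kcal/mol to -0.7 kcal/mol, median -0.9 kcal/mol; this step's correction lies inside that range.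

With only the electronic barrier of a further step in hand: take off 0.9 kcal/mol, keep 0.5 kcal/mol as margin; at least four of five counted steps lay inside.

On this step the rule predicts 19.9 kcal/mol, the calculation finds 19.9 kcal/mol, 0.0 kcal/mol away, inside the margin.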